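Notes to self on this step. The forecaster could see the structures, the bonds that change, the level, the medium and the question; it saw no number of the calculation. The step as drawn: `Fc1ccccc1[C:3]#[N+:2][S-:8].C[C:1](C=O)=[CH2:7]>>C[C@@:1]1(C=O)[S:8][N:2]=[C:3](c2ccccc2F)[CH2:7]1`. As drawn, from left to right, this step is a 1,3-dipolar cycloaddition of a nitrile sulfide to an alkene. Partner A is `Fc1ccccc1[C:3]#[N+:2][S-:8]`, which bears N2, C3 and S8, and partner B is `[CH2:7]=[C:1](C)C=O`, which bears C1 and C7.

Reading the structures: in partner A, C3 carries the fluorophenyl ring and a triple bond to N2, and N2 carries S8. The formal plus sits on N2 and the formal minus on S8. In partner B, the methylene end C7 has a double bond to C1, and C1 carries a methyl group and a formyl group. The bonds that form are C3-C7 and S8-C1, and C7-C1 drops to a single bond while C3-N2 drops to a double bond. The drawn product has a five-membered ring.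

The forecaster reasoned that C3 would be the electrophilic end of the dipole. It reasoned, mistakenly, that the formyl group would draw density from C1 and leave C7 as the nucleophilic end of the alkene; in fact the formyl group makes C7 the electrophilic end. On the forecaster's premise, S8 should then pair with C1. The forecaster judged that C3-C7 would be the more advanced bond at the transition state. It reasoned that sulfur would form a long bond in any case. It thought that the methyl and formyl groups on C1 would keep S8 further off. S8-C1 should therefore stand well beyond C3-C7 at the transition state. The forecaster guessed a figure for each of the two lengths.

The forecaster reasoned that the new carbon-carbon and carbon-sulfur bonds would make the step strongly exothermic. It concluded that such a step with long forming bonds would have an early transition state. The forecaster thought that the nitrile sulfide would be a reactive and short-lived dipole. It reasoned that the s-cis enal would stay conjugated and would be a good partner for that dipole. The forecaster inferred a figure for the barrier from these points.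

Now the calculation. The path has a single stage. Carbon end of the ring: the optimised transition state has C3-C7 at 2.22 Å at the transition state. The forecast of 2.20 Å for C3-C7 was 0.02 Å too short, which counts as a hit. This bond finishes as C3-C7 at 1.52 Å at the product end of the path. The sulfur side of the saddle point shows S8-C1 at 2.87 Å at the transition state. The forecast of 2.70 Å for S8-C1 was 0.17 Å too short. This contact finishes as S8-C1 at 1.88 Å at the product end of the path. A single imaginary frequency of 304i cm-1 marks the saddle point, and of the stretching of the two forming bonds in the imaginary mode, C3-C7 makes up 80%.

Next, charges and bond orders. Charges are IAO charges and bond orders are Wiberg bond orders in the IAO basis, at B3LYP-D3(BJ)/def2-SVP. For sulfur, the path has S8 with a charge of -0.09 e at the reactant end of the path and S8 with a charge of 0.07 e at the transition state. Across the forming bonds the calculation has a C3-C7 bond order of 0.29 and an S8-C1 bond order of 0.16. In the same structure the bonds already present carry a C3-N2 bond order of 2.12 and a C7-C1 bond order of 1.58. C3-C7 has made 29% of its change in bond order, and S8-C1 has made 18% of its change in bond order. The two forming bonds have made 24% of their change in bond order on average, with a synchronicity of 0.76 at the transition state. The blind forecast that the transition state would be early holds: this is an early transition state.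

A look at the frontier orbitals of the two molecules: the gap from the HOMO of partner A to the LUMO of partner B at B3LYP-D3(BJ)/def2-SVP, 4.0 eV, is smaller than the gap from the HOMO of partner B to the LUMO of partner A at B3LYP-D3(BJ)/def2-SVP, 5.0 eV.

Now the energies. Energies are given in electronic energy with zero-point energy at ωB97X-D/def2-TZVP//B3LYP-D3(BJ)/def2-SVP in the gas phase, unless something else is named, and a barrier is counted from the separated molecules. For the whole step the calculation has a reaction energy of -41.7 kcal/mol in electronic energy with zero-point energy between the separate, relaxed molecules of the two sides at ωB97X-D/def2-TZVP//B3LYP-D3(BJ)/def2-SVP in the gas phase. To reach the saddle point the partners must pass a barrier of 11.2 kcal/mol in electronic energy with zero-point energy above the separated molecules at ωB97X-D/def2-TZVP//B3LYP-D3(BJ)/def2-SVP in the gas phase. The blind forecast of 12.5 kcal/mol for the barrier in electronic energy with zero-point energy above the separated molecules at ωB97X-D/def2-TZVP//B3LYP-D3(BJ)/def2-SVP in the gas phase was 1.3 kcal/mol too high, which counts as a hit.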